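Trust the drawing and nothing beyond it: `FC(F)[CH2:6][OH:4].C[C:8](CC1OCCO1)=[O:9]>>FC(F)[CH:6]=[O:4].C[C@H:8](CC1OCCO1)[OH:9]`. On the left stands an alcohol whose carbon C6 carries two hydrogens, one of them named H6, and the oxygen O4 with its hydrogen H4. Next to C6 sits a carbon with two fluorines and one further hydrogen on it. In the second molecule the carbonyl carbon C8 is doubly bonded to O9. On C8 sit a methyl group and a methylene group, and that methylene leads on to a ring carbon flanked by two ring oxygens. That ring holds five atoms. On the right, C6 keeps one hydrogen and is doubly bonded to O4, while C8 carries the former H6 and O9 carries the former H4.

As drawn, from left to right, this step is an uncatalysed transfer of two hydrogens from an alcohol to a carbonyl group.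

Read bond by bond, the drawing demands this: H6-C6 breaks and H6-C8 forms; O4-H4 breaks and H4-O9 forms. C6-O4 rises to a double bond and C8-O9 drops to a single bond. So two bonds form and two break, all four of them to hydrogen. The drawing says nothing of when each of them moves, or at what cost.

No number deserves belief until its terms are stated. Here the level is B3LYP-D3(BJ)/def2-SVP in the gas phase, energies are told in electronic energy and a barrier is measured from the complex of the two partners, save where something else is named. Bond orders are Wiberg bond orders in the IAO basis and charges are IAO charges.

Where do H6 and H4 stand on their way from C6 and O4 to C8 and O9? The point at 2% of the stretch of the path in which the bonds change has an electronic energy at B3LYP-D3(BJ)/def2-SVP in the gas phase of 13.3 kcal/mol above the complex of the two partners, with 1.88 Å for H6-C8 (bond order 0.05), 1.62 Å for H4-O9 (0.12), 1.10 Å for H6-C6 (0.89), 0.98 Å for O4-H4 (0.75).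

Where, then, does the transition state lie? The transition state comes at 47% of the stretch of the path in which the bonds change.

How high is it? The saddle point carries a barrier that comes to 36.1 kcal/mol in electronic energy above the complex of the two partners at B3LYP-D3(BJ)/def2-SVP in the gas phase. Beside it stands a barrier that comes to 42.3 kcal/mol in electronic energy above the complex of the two partners at ωB97M-V/def2-TZVP//B3LYP-D3(BJ)/def2-SVP in the gas phase.

How far have the four bonds moved by then? The four forming and breaking bonds have made 53% of their change in bond order at the transition state, on average: by that measure (under 40% early, over 60% late) it is central; where it lies on the way, in per cent of the stretch, is another measure.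

Has C6 given up H6 further than C8 has taken it? H6-C6 and H6-C8 are about equally far along at the transition state.

And H4, between O4 and O9? At the transition state, O4-H4 and H4-O9 are about equally far along.

Do H4-O9 and H6-C8 form one after the other, or together? Along the path H4-O9 and H6-C8 change together.

What is left of H6-C6 and O4-H4 past the saddle point? The point at 72% of the stretch of the path in which the bonds change has an electronic energy at B3LYP-D3(BJ)/def2-SVP in the gas phase of 26.4 kcal/mol above the complex of the two partners, with 1.13 Å for H6-C8 (bond order 0.79), 0.98 Å for H4-O9 (0.75), 1.67 Å for H6-C6 (0.13), 1.60 Å for O4-H4 (0.12).

The point at 72% of that stretch is not the path's end: its energy stands 13.8 kcal/mol above the minimum at the product end of the path. The calculation gives a reaction energy that comes to 12.6 kcal/mol in electronic energy between the minima at the two ends of the path at B3LYP-D3(BJ)/def2-SVP in the gas phase.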